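`C=C[CH:7]=[C:1]=O.C[C:8]1=[CH:4]C1>>C=C[C@H:7]1[C:1](=O)[C@H:4]2C[C@@:8]12C` Two bonds form between a vinyl-substituted ketene and a methyl-substituted cyclopropene: C7-C8 and C1-C4. They close a four-membered ring that holds the carbonyl group and shares one edge with the three-membered ring. In the calculation, at the reactant end of the path the two partners lie side by side in one complex.

In e, and in the order reactant end of the path, transition state, product end, the labelled atoms bear these IAO charges, at B3LYP-D3(BJ)/def2-SVP: C7 -0.34, -0.28, -0.17; C1 0.43, 0.32, 0.38; C4 -0.18, -0.15, -0.20; C8 0.03, 0.13, 0.05. C1 is the central carbon of the ketene, doubly bonded both to the oxygen and to the carbon that bears the vinyl group; among the labelled atoms C1 has become more negative by 0.11 e on the way to the transition state, more than any other.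

Again reactant end, transition state, product end of the path: the Wiberg orders (IAO basis, at B3LYP-D3(BJ)/def2-SVP) of the bonds that change: C7-C8 0.00, 0.09, 0.95; C1-C4 0.01, 0.48, 1.01; C7-C1 1.64, 1.45, 0.89; C4-C8 1.89, 1.40, 0.88. C4 is the ring carbon of the cyclopropene double bond that carries a hydrogen, and C8 is the one that carries the methyl group; at the transition state C1-C4, which forms, has gone through 47% of its change in bond order, the most among the bonds that form or break, and C7-C8, which forms, through 10%, the least. Over the bonds that form or break (C7-C8 and C1-C4), and not over those that only change their order, the synchronicity at the transition state comes to 0.33; at 1 all of them would have gone through the same share of their change in bond order. The transition state has a single imaginary frequency of 338i cm-1; of the stretching of the two forming bonds in that mode C1-C4 makes up the largest share, 98%. Reactant end of the path, transition state, product end: in that order, the sum of the Wiberg orders of the changing bonds that end at one atom: C1 (C1-C4 and C7-C1): 1.65, 1.93, 1.90, the transition state's neither the lowest nor the highest of the three by as much as 0.10. For the approach of the ketene to the cyclopropene double bond the computed result is a 13.6 kcal/mol barrier in electronic energy above the separated molecules at ωB97M-V/def2-TZVP//B3LYP-D3(BJ)/def2-SVP in the gas phase.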